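`CC/[CH:2]=[CH:4]/[CH:8]=[CH2:1].FC[CH:6]=[O:7]`

Notes on one saddle point, for later use. Start with the drawing. C1 is a bare methylene end, and C2, at the other end of the chain through C8 and C4, carries an ethyl group. In the second molecule, C6 is the aldehyde carbon, double-bonded to O7, and it carries a fluoromethyl group. The step as drawn: `CC/[CH:2]=[CH:4]/[CH:8]=[CH2:1].FC[CH:6]=[O:7]>>CC[C@@H:2]1[CH:4]=[CH:8][CH2:1][C@@H:6](CF)[O:7]1`.

As drawn, from left to right, this step is a hetero-Diels-Alder reaction of a diene with a heterodienophile.

Now read the two sides against each other. C1-C6 forms and C2-O7 forms, and these are the two new bonds. C6-O7 drops to a single bond. C1-C8 drops to a single bond, C4-C2 drops to a single bond, and C8-C4 rises to a double bond. On the right, C2, C4, C8, C1, C6 and O7 make a six-membered ring with one oxygen in it. The ethyl group stays on C2 and the fluoromethyl group stays on C6.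

At the saddle point the reacting atoms form a ring of six atoms, and the shape is exo. That saddle point and the minima on both sides were optimised at B3LYP-D3(BJ)/def2-SVP in the gas phase; M06-2X/def2-TZVP and ωB97X-D/def2-SVP are single points on those geometries.

The open questions are plain ones. What does going to each other level do to the barrier? How high is the barrier at each level? And what does the reaction energy come to at each?

Unless the sentence names something else, read every energy as electronic energy at B3LYP-D3(BJ)/def2-SVP in the gas phase and every barrier as measured from the separated molecules.

Shifts go ahead of the barriers themselves, with the levels in the order named above. In electronic energy in the gas phase, the change from B3LYP-D3(BJ)/def2-SVP to M06-2X/def2-TZVP//B3LYP-D3(BJ)/def2-SVP raises the barrier, counted from the separated molecules, by 5.9 kcal/mol. The other single-point level comes next. In electronic energy in the gas phase, the change from B3LYP-D3(BJ)/def2-SVP to ωB97X-D/def2-SVP//B3LYP-D3(BJ)/def2-SVP raises the barrier, counted from the separated molecules, by 3.8 kcal/mol.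

Now the barriers, in the same order, with the geometry's own level at the head. For the three levels in turn, the barrier in electronic energy above the separated molecules in the gas phase, always with the saddle point and the minima on both sides as optimised at B3LYP-D3(BJ)/def2-SVP, comes to 15.0 kcal/mol at B3LYP-D3(BJ)/def2-SVP, 20.9 kcal/mol at M06-2X/def2-TZVP and 18.8 kcal/mol at ωB97X-D/def2-SVP.

Last question: the energy between the two sides of the step. The calculation gives a reaction energy of -29.8 kcal/mol at B3LYP-D3(BJ)/def2-SVP in the gas phase, in electronic energy, between the separate, relaxed molecules of the two sides. Then comes a reaction energy of -30.3 kcal/mol at M06-2X/def2-TZVP//B3LYP-D3(BJ)/def2-SVP in the gas phase, in electronic energy, between the separate, relaxed molecules of the two sides. The third value is a reaction energy of -35.1 kcal/mol at ωB97X-D/def2-SVP//B3LYP-D3(BJ)/def2-SVP in the gas phase, in electronic energy, between the separate, relaxed molecules of the two sides.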